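`CN1[CH2:7][CH:1]=[C:3](Cc2ccccc2)[CH2:9]1`

A methyl group sits on the ring nitrogen and a benzyl group on C3 in the step `CN1[CH2:7][CH:1]=[C:3](Cc2ccccc2)[CH2:9]1>>Cn1[cH:7][cH:1][c:3](Cc2ccccc2)[cH:9]1.[H][H]`. As drawn, from left to right, this step is a loss of dihydrogen from a five-membered ring (a 1,4-elimination across the ring).

Which atoms make up the ring of the reactant, `CN1[CH2:7][CH:1]=[C:3](Cc2ccccc2)[CH2:9]1`? Five: the nitrogen, C7, C1, C3 and C9, linked in that order, with a bond from C9 back to the nitrogen. C1 and C3 share the one double bond of this ring. C1 bears one hydrogen. C3 bears the benzyl group and no hydrogen.

What sits on the two carbons that lose hydrogen? C7 and C9 are both methylene carbons, each bonded to the nitrogen and each bearing two hydrogens. H7 is one of the pair on C7, and H9 is one of the pair on C9. The ring neighbour of C7 is C1, and the ring neighbour of C9 is C3. The benzyl group therefore stands one bond from C9 and two bonds from C7.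

Which bonds break, and which one forms? H7-C7 breaks and C9-H9 breaks, so two bonds are lost. One new bond, H7-H9, forms and gives dihydrogen, `[H][H]`.

What happens to the bonds of the ring? C7-C1 rises to a double bond, C3-C9 rises to a double bond, and C1-C3 drops to a single bond. The methyl group and the benzyl group stay on their atoms.

What is new in the product, `Cn1[cH:7][cH:1][c:3](Cc2ccccc2)[cH:9]1`? Its ring is a pyrrole, and C7, C1 and C9 now each bear one hydrogen.

B3LYP-D3(BJ)/def2-SVP, gas phase, for energies, geometries and harmonic frequencies alike; in this class one molecule passes through the saddle point, and both barriers count from the reactant at its lowest located minimum. Vibrations keep half a quantum each even at absolute zero: the zero-point energy; its change on the way to the saddle point goes into the barrier.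

46.2 kcal/mol in electronic energy, 41.8 kcal/mol with zero-point energy: a correction of -4.4 kcal/mol. In the 159 reactions counted for this class the median correction is -4.6 kcal/mol, four in five from -5.1 kcal/mol to -4.5 kcal/mol.

A margin of 0.5 kcal/mol around the electronic barrier less 4.6 kcal/mol took in at least four in five of these reactions: keep it for a further reaction. For this reaction the median correction gives 41.6 kcal/mol, the computed barrier 41.8 kcal/mol: a gap of 0.2 kcal/mol, inside the margin.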